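`C/[N+:3]([CH2-:9])=[CH:5]/C.N#CC[CH:2]=[CH2:8]`

We have two bonds to make on this board, C5-C8 and C9-C2, in the reaction `C/[N+:3]([CH2-:9])=[CH:5]/C.N#CC[CH:2]=[CH2:8]>>C[N:3]1[CH2:9][C@@H:2](CC#N)[CH2:8][C@@H:5]1C`. C5-N3 drops to a single bond, and C8-C2 drops to a single bond. As drawn, from left to right, this step is a 1,3-dipolar cycloaddition of an azomethine ylide to an alkene.

Let us read the two partners slowly. In `[CH2-:9]/[N+:3](C)=[CH:5]\C` the nitrogen N3 carries a formal plus charge and a methyl group, C9 is a methylene end with a formal minus charge, bonded to N3, and C5 is double-bonded to N3 and carries a methyl group of its own. In `[CH2:8]=[CH:2]CC#N` the double bond runs between C2 and C8: C8 is the terminal methylene end, and C2 carries the cyanomethyl group. The cyano group stands as drawn on both sides of the arrow.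

The drawing pairs the ends: C5 goes to C8, and C9 goes to C2. The product `C[C@H:5]1[CH2:8][C@H:2](CC#N)[CH2:9][N:3]1C` holds a ring of five atoms, N3, C9, C2, C8 and C5 in turn, and it carries no formal charges. On that ring N3 and C5 keep their methyl groups, C2 keeps the cyanomethyl group, and C2 and C5 are drawn as stereocentres. The path we follow is the endo one, with the cyanomethyl group as the reference group, and at its transition state the reacting atoms form a ring of five atoms.

The setting, unless another is named: electronic energy, B3LYP-D3(BJ)/def2-SVP, the gas phase, with a barrier measured from the complex of the two partners. The bond orders are of Wiberg's kind, in the IAO basis.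

Where on the path does the transition state lie? The transition state lies at 34% of the stretch of the path in which the bonds change. How high does it stand? In the calculation the climb comes out as a 3.5 kcal/mol barrier in electronic energy above the complex of the two partners at B3LYP-D3(BJ)/def2-SVP in the gas phase. Beside it stands a 4.8 kcal/mol barrier in electronic energy above the complex of the two partners at ωB97M-V/def2-TZVP//B3LYP-D3(BJ)/def2-SVP in the gas phase. How far have the two forming bonds come at that saddle point? At the transition state the two forming bonds stand, on average, at 24% of their change in bond order; under 40% counts as early and over 60% as late, so it is early; the per cent of the stretch measures something else, the place on the way. The path runs in one stage.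

We turn to C5 and C8, and to C9 and C2, the atoms of the two new bonds. At 49% of the stretch of the path in which the bonds change, the electronic energy at B3LYP-D3(BJ)/def2-SVP in the gas phase is 1.5 kcal/mol above the complex of the two partners, with C5-C8 at 2.25 Å (bond order 0.45), C9-C2 at 2.34 Å (0.42). We stay with C5-C8 and C9-C2. At 100% of that stretch the energy is -45.3 kcal/mol, with C5-C8 at 1.66 Å (bond order 0.94), C9-C2 at 1.72 Å (0.92). The path goes on beyond the point at 100% of that stretch: the energy there is still 11.2 kcal/mol above the minimum at the product end of the path. The calculation gives a reaction energy that comes to -56.5 kcal/mol in electronic energy between the minima at the two ends of the path at B3LYP-D3(BJ)/def2-SVP in the gas phase.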